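Bonds to make and break, read from the drawing `CCCCC[S@@H+:6][SiH2-:3]>>CCCCC[S:6][SiH3:3]`: Si3-H6 forms, S6-H6 breaks.

The step drawn here, read from left to right, is a shift of a hydrogen from sulfur to silicon in the Lewis adduct of a silylene with a single thiol molecule, the second half of the insertion into the S-H bond, computed in the gas phase.

The reactant is drawn with separated formal charges on neighbouring atoms and is neutral overall. S6 bears the formal plus charge and three substituents: the straight pentyl chain, H6 and Si3. The drawing also marks a configuration at that sulfur. Si3 bears the formal minus charge and carries two hydrogens besides its bond to S6. In the product, a neutral silyl sulfide, neither atom bears a formal charge. S6 has two neighbours, the end carbon of the chain and Si3, and its configuration mark is absent. Si3 now carries three hydrogens, the former H6 among them.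

The level is B3LYP-D3(BJ)/def2-SVP throughout, and the kind of energy is electronic; every structure stays as optimised in the gas phase; a solvent model changes the energy alone; every barrier is taken from the reactant at its lowest located minimum.

The barrier of this step is 16.4 kcal/mol in the gas phase, 18.8 kcal/mol in a conductor-like polarizable continuum model of toluene, a shift of +2.4 kcal/mol with the change of medium.

With 141 steps of this class counted, this change of medium moves the barrier by +2.0 kcal/mol in the median; +1.5 kcal/mol to +2.4 kcal/mol covers eight of ten steps; this step belongs to those counted and lies at the upper edge of that span.

For a further step that belongs to this class, its barrier in the gas phase plus 2.0 kcal/mol stands for the one in the conductor-like model of toluene; the margin that goes with the estimate is 0.5 kcal/mol, the span's greatest distance from the median; the margin is as wide as the shift scatters in the class and says nothing of a model's accuracy.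

This step's barrier by the rule is 16.4 kcal/mol plus 2.0 kcal/mol, which is 18.4 kcal/mol; the barrier computed in the conductor-like model of toluene is 18.8 kcal/mol, a distance of 0.4 kcal/mol, inside the margin; had nothing been added, 2.4 kcal/mol would lie between the two.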